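The step as drawn: `CSC[C:1](c1cnccn1)=[O:5].[RuH2:6]<-1<-2(<-[C-]#[O+])<-[NH:4](CC[P]2(C(C)C)C(C)C)CC[P]1(C(C)C)C(C)C>>CSC[C@@H:1](c1cnccn1)[O-:5].[RuH+:6]<-1<-2(<-[P](C(C)C)(CC[NH:4]2CC[P]1(C(C)C)C(C)C)C(C)C)<-[C-]#[O+]`

The source of the energies and coordinates is a neural network potential named OrbMol v2.

Start at the far end of the ketone, at the methyl group on sulfur. The sulfur leads to a methylene group, and that methylene leads to C1, the carbonyl carbon. C1 carries O5 and, on its other side, a pyrazine ring, attached through a ring carbon that sits next to one of the ring nitrogens. Now hop across to the complex and land on Ru6. In the starting complex Ru6 carries carbon monoxide and an amine pincer with two diisopropylphosphino arms. In the drawing an arrow marks a bond for which the ligand gives both electrons. Follow the pincer outward from the metal: N4 sits in the middle, an ethylene chain runs from it to each phosphorus, and each chain forms a ring with Ru6 as a member. Ru6 also carries H6 and another, unnamed hydrogen, and N4 carries H4. The two molecules make up a single complex at the start.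

What happens here is the shift of a hydride from a ruthenium pincer complex to a carbonyl group, as far as the ion pair.

By the drawing, C1-H6 forms, and Ru6-H6 breaks. In the end drawing, C1 has a fixed handedness and carries the former H6, O5 holds the negative charge, and Ru6 holds the positive charge, with its unnamed hydrogen, the carbon monoxide and the pincer all in place.

This is one step of the cycle, from a complex taken as already formed.

The drawing leaves a few things open, and I want them written down before I look at any geometry. Does H6 let go of Ru6 completely? Does H4 follow it across to O5, or does it stay on N4? How far has H6 travelled at the saddle? How tall is the climb, and does the step finish downhill?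

First, the outset. Bond lengths at the start and the end are left out, as too few were checked. The top is where the geometry is complete, beginning with the atoms in transit. C1-H6 is 1.74 Å at the top, and Ru6-H6 comes to 1.78 Å at the top. The angle Ru6-H6-C1 is 140° at the top. Next comes the other side of the pincer. O5···H4 stands at 1.91 Å at the top, and at the top N4-H4 stands at 1.03 Å. At the top the angle N4-H4-O5 comes to 154°. Two bonds finish the list. At the top O5-C1 is 1.24 Å, and Ru6-N4 comes to 2.19 Å at the top.

On to the finish, which settles the first questions. At the end H6 still bridges to Ru6, though the drawing shows no bond. At the end H4 is still on N4 and holds O5, and the two ions lie together as a pair.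

OrbMol v2 stands in for ωB97M-V/def2-TZVPD.

That leaves the energy profile for the last lines of these notes.

Counting starts at the starting minimum, with gas-phase electronic energy; a small network taught on like steps at ωB97M-V/def2-TZVPD adjusted the electronic energies and left the geometries unchanged.

The path from the complex to the ion pair passes over a saddle point 7.5 kcal/mol above the start.

Just one starting conformer and arrangement of the partners was followed.

Counted from the start, the final form is 1.2 kcal/mol lower, which leaves a barrier of 8.7 kcal/mol for the way back. One caution goes in the margin: electronic energies contain no zero-point energy, while a hydrogen moves in this step.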